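On the left of `C1CC1[C:6]1=[CH:8][CH:7]=[CH:9][C@H:4]1[SiH3:3]>>C1CC1[C:6]1=[CH:4][C@H:9]([SiH3:3])[CH:7]=[CH:8]1` the silyl group sits on C4, a saturated carbon of the five-membered ring. C4 has two ring neighbours: C6, which bears the cyclopropyl group, and C9, which bears a hydrogen. On the right the silyl group sits on C9.

As drawn, from left to right, this step is a [1,5]-sigmatropic shift of a silyl group around a cyclopentadiene ring.

Which bonds have to change? Si3-C9 forms and Si3-C4 breaks. C4-C6 rises to a double bond, C7-C8 rises to a double bond, C9-C7 drops to a single bond and C8-C6 drops to a single bond.

What should the climb cost? The forecaster reasoned that a silyl group would migrate easily. It thought that the long carbon-silicon bond would be weakly held. It reasoned that the empty low-lying orbitals of silicon would let it bridge C4 and C9. The forecaster judged that the electronic reorganization would be minimal.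

Where should the two ends lie? The forecaster pictured them as isomers that should differ only slightly. It reasoned that the silyl group on C4 would pay a price beside the cyclopropyl-bearing C6. It expected the move to C9 to relieve this and to leave the product slightly lower. It thought that a substituent's preference for a terminal diene carbon would cancel part of that relief.

How high is the climb? Unless something else is named, an energy here is an electronic energy at ωB97M-V/def2-TZVP on geometries from B3LYP-D3(BJ)/def2-SVP in the gas phase, and a barrier is counted from the reactant at its lowest located minimum. The step faces a 13.3 kcal/mol barrier in electronic energy above the reactant at its lowest located minimum at ωB97M-V/def2-TZVP//B3LYP-D3(BJ)/def2-SVP in the gas phase. For the height of this climb, the blind forecast of 14.0 kcal/mol for the barrier in electronic energy above the reactant at its lowest located minimum at ωB97M-V/def2-TZVP//B3LYP-D3(BJ)/def2-SVP in the gas phase was 0.7 kcal/mol too high, which counts as a hit.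

What happens once the vibrations enter? Zero-point energy brings a 13.0 kcal/mol barrier in electronic energy with zero-point energy above the reactant at its lowest located minimum at ωB97M-V/def2-TZVP//B3LYP-D3(BJ)/def2-SVP in the gas phase. Enthalpy brings a 12.5 kcal/mol barrier in enthalpy above the reactant at its lowest located minimum at ωB97M-V/def2-TZVP//B3LYP-D3(BJ)/def2-SVP in the gas phase. Free energy brings a 13.5 kcal/mol barrier in free energy (harmonic, 1 atm) above the reactant at its lowest located minimum at ωB97M-V/def2-TZVP//B3LYP-D3(BJ)/def2-SVP in the gas phase. Changing the standard state brings a 13.5 kcal/mol barrier in free energy (harmonic, 1 M) above the reactant at its lowest located minimum at ωB97M-V/def2-TZVP//B3LYP-D3(BJ)/def2-SVP in the gas phase.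

The treatment of low modes after Grimme gives each vibration an entropy between that of a harmonic oscillator and that of a free rotor, closer to the rotor the softer the vibration, and it keeps zero-point energy and enthalpy harmonic. This treatment brings a 13.4 kcal/mol barrier in free energy (low modes after Grimme, 1 atm) above the reactant at its lowest located minimum at ωB97M-V/def2-TZVP//B3LYP-D3(BJ)/def2-SVP in the gas phase. With the other standard state the step shows a 13.4 kcal/mol barrier in free energy (low modes after Grimme, 1 M) above the reactant at its lowest located minimum at ωB97M-V/def2-TZVP//B3LYP-D3(BJ)/def2-SVP in the gas phase.

What do other levels give on the same structures? Keeping the structures of the saddle point and of the minima on both sides as B3LYP-D3(BJ)/def2-SVP gave them, the barrier in electronic energy above the reactant at its lowest located minimum in the gas phase is 14.7 kcal/mol at B3LYP-D3(BJ)/def2-SVP, 14.5 kcal/mol at B3LYP-D3(BJ)/def2-TZVP, 12.4 kcal/mol at M06-2X/def2-TZVP, 14.6 kcal/mol at ωB97X-D/def2-SVP and 13.3 kcal/mol at ωB97M-V/def2-TZVP.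

Each of them can also be set against the level that made the geometries. Here, going from B3LYP-D3(BJ)/def2-SVP to B3LYP-D3(BJ)/def2-TZVP//B3LYP-D3(BJ)/def2-SVP, in electronic energy in the gas phase, moves the barrier, counted from the reactant at its lowest located minimum, by 0.2 kcal/mol, which counts as about the same. Next, going from B3LYP-D3(BJ)/def2-SVP to ωB97X-D/def2-SVP//B3LYP-D3(BJ)/def2-SVP, in electronic energy in the gas phase, moves the barrier, counted from the reactant at its lowest located minimum, by 0.2 kcal/mol, which counts as about the same. Then, going from B3LYP-D3(BJ)/def2-SVP to M06-2X/def2-TZVP//B3LYP-D3(BJ)/def2-SVP, in electronic energy in the gas phase, lowers the barrier, counted from the reactant at its lowest located minimum, by 2.3 kcal/mol.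

What does a surrounding continuum do? Going from the gas phase to a conductor-like polarizable continuum model of toluene at B3LYP-D3(BJ)/def2-SVP, in electronic energy, moves the barrier, counted from the reactant at its lowest located minimum, by 0.2 kcal/mol, which counts as about the same. Next, going from the gas phase to the SMD (solvation model based on density) continuum model of toluene at B3LYP-D3(BJ)/def2-SVP, in electronic energy, moves the barrier, counted from the reactant at its lowest located minimum, by 0.2 kcal/mol, which counts as about the same. Then, going from the gas phase to a conductor-like polarizable continuum model of acetonitrile at B3LYP-D3(BJ)/def2-SVP, in electronic energy, moves the barrier, counted from the reactant at its lowest located minimum, by 0.3 kcal/mol, which counts as about the same. Finally, going from the gas phase to the SMD (solvation model based on density) continuum model of acetonitrile at B3LYP-D3(BJ)/def2-SVP, in electronic energy, moves the barrier, counted from the reactant at its lowest located minimum, by 0.4 kcal/mol, which counts as about the same.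

Where does the step lead? The path ends with a reaction energy of -0.6 kcal/mol in electronic energy between the minima at the two ends of the path at ωB97M-V/def2-TZVP//B3LYP-D3(BJ)/def2-SVP in the gas phase. The path also shows a reaction energy of -0.2 kcal/mol in electronic energy between the minima at the two ends of the path at B3LYP-D3(BJ)/def2-SVP in the gas phase. The two sides show a reaction energy of 0.4 kcal/mol in electronic energy between the separate, relaxed molecules of the two sides at ωB97M-V/def2-TZVP//B3LYP-D3(BJ)/def2-SVP in the gas phase. The blind forecast of -1.0 kcal/mol for the reaction energy in electronic energy between the separate, relaxed molecules of the two sides at ωB97M-V/def2-TZVP//B3LYP-D3(BJ)/def2-SVP in the gas phase was 1.4 kcal/mol too low, which counts as a hit.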